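State how high the barrier of this step is, and in which kind of energy and from which zero that height is counted. In `[CH2:4]=[N+:3](C)[N-:8]C(=O)OC` an ester group sits on N8, a methyl group sits on N3, and C4 is a methylene end. In the other partner, `[CH:5]#[C:1]c1ccccn1`, a pyridine ring sits on C1, and C5 is the terminal carbon of the alkyne. The reaction as drawn is `COC(=O)[N-:8][N+:3](C)=[CH2:4].c1ccc([C:1]#[CH:5])nc1>>COC(=O)[N:8]1[N:3](C)[CH2:4][CH:5]=[C:1]1c1ccccn1`. C4-C5 and N8-C1 are the new bonds. The product holds a five-membered ring. The step drawn here, read from left to right, is a 1,3-dipolar cycloaddition of an azomethine imine to an alkyne.

The forecaster reasoned that the ester group would make the dipole a sluggish partner. The forecaster thought that a terminal aryl alkyne would be only modestly activated. The forecaster judged the barrier by weighing these two effects against each other. The forecaster expected a strongly downhill reaction, with two strong sigma bonds formed at the expense of one alkyne pi bond and a weak dipole pi interaction. It expected conjugation in the product to add to that.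

For all that comes next, energies are given in electronic energy at ωB97M-V/def2-TZVP//B3LYP-D3(BJ)/def2-SVP in the gas phase, unless something else is named, and a barrier is counted from the separated molecules. The calculation places the saddle point at a 4.3 kcal/mol barrier in electronic energy above the separated molecules at ωB97M-V/def2-TZVP//B3LYP-D3(BJ)/def2-SVP in the gas phase. On the height of this climb, the blind forecast of 17.0 kcal/mol for the barrier in electronic energy above the separated molecules at ωB97M-V/def2-TZVP//B3LYP-D3(BJ)/def2-SVP in the gas phase came out 12.7 kcal/mol too high.

The same saddle point can now be taken through the kinds of energy. The first term brings a 5.2 kcal/mol barrier in electronic energy with zero-point energy above the separated molecules at ωB97M-V/def2-TZVP//B3LYP-D3(BJ)/def2-SVP in the gas phase. The next brings a 4.9 kcal/mol barrier in enthalpy above the separated molecules at ωB97M-V/def2-TZVP//B3LYP-D3(BJ)/def2-SVP in the gas phase. Then comes an 18.7 kcal/mol barrier in free energy (harmonic, 1 atm) above the separated molecules at ωB97M-V/def2-TZVP//B3LYP-D3(BJ)/def2-SVP in the gas phase. A change of standard state gives a 16.8 kcal/mol barrier in free energy (harmonic, 1 M) above the separated molecules at ωB97M-V/def2-TZVP//B3LYP-D3(BJ)/def2-SVP in the gas phase.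

The treatment of low modes after Grimme gives each vibration an entropy between that of a harmonic oscillator and that of a free rotor, closer to the rotor the softer the vibration, while zero-point energy and enthalpy stay harmonic. With this treatment the saddle point stands at a 19.3 kcal/mol barrier in free energy (low modes after Grimme, 1 atm) above the separated molecules at ωB97M-V/def2-TZVP//B3LYP-D3(BJ)/def2-SVP in the gas phase. Its counterpart on the other standard state is a 17.4 kcal/mol barrier in free energy (low modes after Grimme, 1 M) above the separated molecules at ωB97M-V/def2-TZVP//B3LYP-D3(BJ)/def2-SVP in the gas phase.

The second possible zero is the minimum at the reactant end of the path. Counted from there, the climb is a 12.9 kcal/mol barrier in electronic energy above the complex of the two partners at ωB97M-V/def2-TZVP//B3LYP-D3(BJ)/def2-SVP in the gas phase. The same zero, with the low-mode treatment, yields a 13.8 kcal/mol barrier in free energy (low modes after Grimme, 1 atm) above the complex of the two partners at ωB97M-V/def2-TZVP//B3LYP-D3(BJ)/def2-SVP in the gas phase. Counted from the complex of the two partners the barrier in electronic energy at B3LYP-D3(BJ)/def2-SVP in the gas phase is 11.8 kcal/mol higher than counted from the separated molecules. The depth of the complex is no sharp number here: in a double-zeta basis close partners borrow each other's basis functions, and that lowers both the complex and the transition state by a few kcal/mol against the separated molecules.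

Last comes where the step leads. The step has a reaction energy of -68.0 kcal/mol in electronic energy between the separate, relaxed molecules of the two sides at ωB97M-V/def2-TZVP//B3LYP-D3(BJ)/def2-SVP in the gas phase. The blind forecast of -45.0 kcal/mol for the reaction energy in electronic energy between the separate, relaxed molecules of the two sides at ωB97M-V/def2-TZVP//B3LYP-D3(BJ)/def2-SVP in the gas phase came out 23.0 kcal/mol too high. The path ends with a reaction energy of -57.6 kcal/mol in electronic energy between the minima at the two ends of the path at ωB97M-V/def2-TZVP//B3LYP-D3(BJ)/def2-SVP in the gas phase. The same two minima have a reaction energy of -55.5 kcal/mol in electronic energy between the minima at the two ends of the path at B3LYP-D3(BJ)/def2-SVP in the gas phase.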